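`C[CH:6]=O.C[C:1](O)=[C:5](C)C`

Bonds to track, by label: C1-H6, C5-C6, C6-H6 and C1-C5, all in `C[CH:6]=O.C[C:1](O)=[C:5](C)C>>C[C:6](=O)[C:5](C)(C)[C@H:1](C)O`. A carbon-carbon bond forms, a carbon-hydrogen bond forms, a carbon-hydrogen bond breaks and a carbon-carbon double bond becomes a single bond: this step and the other members of its class, steps that start from two molecules, taken from a public data set and computed anew, share this pattern of bonds. The sorting looks at the changing bonds and at which of them share an atom, at nothing beyond in the molecules; the members hold up to 10 non-hydrogen atoms.

Now the actual molecules. One is acetaldehyde, `C[CH:6]=O`: C6 is its carbonyl carbon, carrying a methyl group, a doubly bound oxygen and H6. The other is an enol, `C[C:1](O)=[C:5](C)C`: C1 carries a hydroxyl group and a methyl group, C5 carries two methyl groups, and C1-C5 is the double bond between them. Note to self: neither C1 nor C5 carries a hydrogen as drawn. H6 starts on the aldehyde carbon and ends on the enol carbon that bears the hydroxyl group, so C6-H6 breaks and C1-H6 forms. The new carbon-carbon link runs from the aldehyde carbon to the other end of the double bond: C5-C6 forms, and C1-C5 drops to a single bond. At the saddle point C1, C5, C6 and H6 form a ring of four atoms. The product, `C[C:6](=O)[C:5](C)(C)[C@H:1](C)O`, is a hydroxy ketone. Its C5 bears C1, C6 and two methyl groups, its C1 bears the former H6 alongside the hydroxyl and methyl groups and is drawn as a stereocentre, and its C6 is a ketone carbon.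

Both barriers count from the separated molecules, at B3LYP-D3(BJ)/def2-SVP, with geometries and harmonic frequencies of that level, as ideal gases at 298.15 K and 1 atm each; in this class two molecules meet at the saddle point. To reach a free energy of activation the electronic barrier is corrected for zero-point energy, for thermal enthalpy and, through minus the temperature times its change, for entropy. This step's barrier is 37.9 kcal/mol in electronic energy and 53.6 kcal/mol in free energy: a correction of +15.7 kcal/mol. +16.1 kcal/mol is the entropy term by itself: where two molecules moved and turned freely, one unit does so at the saddle point, and the rest has become vibration. Among 72 steps of this class the correction runs from +10.0 kcal/mol to +14.5 kcal/mol in four cases of five, with +12.5 kcal/mol as its median; the step told here lies over that range. A margin of 2.5 kcal/mol around the electronic barrier plus 12.5 kcal/mol took in at least four in five of these steps: keep it for a further step. Here: 37.9 kcal/mol plus 12.5 kcal/mol makes 50.4 kcal/mol, against 53.6 kcal/mol computed: 3.2 kcal/mol apart, outside the margin.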